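`Clc1ccc([C:3]2([C:6](=[O:4])[N-:7][Cl:9])CCC2)cc1`

Does N7 lose its chlorine before C3 reaches it? The step as drawn: `Clc1ccc([C:3]2([C:6](=[O:4])[N-:7][Cl:9])CCC2)cc1>>Clc1ccc([C:3]2([N:7]=[C:6]=[O:4])CCC2)cc1.[Cl-:9]`. As drawn, from left to right, this step is a Hofmann rearrangement of an N-haloamide anion to an isocyanate and a halide ion.

Reading the left side: N7 carries the formal negative charge, holds Cl9 and is joined to the carbonyl carbon C6, and C6 sits on C3. C3 is a ring carbon and also bears the chlorophenyl group. That ring has four carbons and comes through unchanged. Two bonds break and one forms: C3-C6 breaks, N7-Cl9 breaks, C3-N7 forms. C6-N7 rises to a double bond. So C3 moves from a carbon to the neighbouring nitrogen, and that same nitrogen sheds chloride.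

Is there an intermediate between these two ends, with chloride gone and C3 still on C6? The path has a single stage. How stretched are the bonds at the saddle point? The optimised structure has C3-N7 at 2.21 Å and C3-C6 at 1.78 Å and N7-Cl9 at 2.38 Å at the transition state. For comparison, the two breaking bonds start from a C3-C6 distance of 1.56 Å at the reactant end of the path and an N7-Cl9 distance of 1.82 Å. The new bond ends up with a C3-N7 distance of 1.45 Å at the product end of the path.

The bond orders are of Wiberg's kind, in the IAO basis and the charges are IAO charges, at B3LYP-D3(BJ)/ma-def2-SVP (with p functions on hydrogen). How far has each bond come? N7-Cl9 stands at 61% of its change in bond order at the transition state, and C3-C6 stands at 40% of its change in bond order. C3-N7 stands at 20% of its change in bond order. Back to N7 and its chlorine: along the path C3-N7 lags behind N7-Cl9, and along the path C3-C6 changes before C3-N7. Where does the saddle point lie between the two ends? On average the three forming and breaking bonds stand at 40% of their change in bond order at the transition state, and the transition state is central.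

Where does the negative charge sit as Cl9 departs? The calculation has a charge of -0.53 e on N7 at the reactant end of the path and a charge of -0.14 e on Cl9. Against that stand a charge of -0.35 e on N7 at the transition state and a charge of -0.68 e on Cl9.

What moves in the imaginary mode? The saddle point has a single imaginary frequency of 421i cm-1, and of the stretching of the three forming and breaking bonds in the imaginary mode, N7-Cl9 makes up 49%.

Now the energies, and how high this climb is. Unless the sentence names something else, read every energy as free energy (low modes after Grimme, 1 atm) at B3LYP-D3(BJ)/def2-TZVP on geometries from B3LYP-D3(BJ)/ma-def2-SVP (with p functions on hydrogen) in a conductor-like polarizable continuum model of water and every barrier as measured from the reactant at its lowest located minimum; the geometries were optimised in that medium too. The calculation gives a barrier of 12.2 kcal/mol at B3LYP-D3(BJ)/def2-TZVP//B3LYP-D3(BJ)/ma-def2-SVP (with p functions on hydrogen) in a conductor-like polarizable continuum model of water, in free energy (low modes after Grimme, 1 atm), above the reactant at its lowest located minimum. Where does the step end? It closes with a reaction energy of -48.3 kcal/mol at B3LYP-D3(BJ)/def2-TZVP//B3LYP-D3(BJ)/ma-def2-SVP (with p functions on hydrogen) in a conductor-like polarizable continuum model of water, in free energy (low modes after Grimme, 1 atm), between the separate, relaxed molecules of the two sides. For steps of this kind the more reliable ωB97M-V/def2-TZVP puts the barrier about 6 kcal/mol higher than B3LYP-D3(BJ)/def2-TZVP does.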